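`Clc1ccccc1[N:2]=[N+:4]=[N-:9].C[C:3]1=[CH:8]C1`

The ring in which the bonds change at the saddle point has five atoms, N2, N4 and N9 of the azide chain and C8 and C3 of the alkene, in the reaction `Clc1ccccc1[N:2]=[N+:4]=[N-:9].C[C:3]1=[CH:8]C1>>C[C@:3]12C[C@H:8]1[N:9]=[N:4][N:2]2c1ccccc1Cl`. As drawn, from left to right, this step is a 1,3-dipolar cycloaddition of an azide to an alkene.

The azide is `[N-:9]=[N+:4]=[N:2]c1ccccc1Cl`. Its chain of three nitrogens is attached through N2 to a benzene ring; N4, in the middle, carries the formal positive charge and the terminal N9 the formal negative charge. The chlorine stands on the ring carbon next to the carbon that bears N2, in the ortho position. The alkene is `C[C:3]1=[CH:8]C1`, a cyclopropene: its three-membered ring consists of C3, C8 and one methylene carbon, which is bonded to each of them. The double bond C3-C8 lies inside that ring. The two alkene carbons differ in what they bear: C3 carries a methyl group, C8 a single hydrogen.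

Reading the labels across the arrow gives the connections. Two bonds form: N2-C3 joins the aryl-bearing nitrogen to the methyl-bearing carbon, and N9-C8 joins the terminal nitrogen to the carbon with the hydrogen. N2-N4 drops to a single bond, and so does C3-C8. N4 and N9 stand joined by a double bond as drawn on each side of the arrow, and the drawn product has no formal charges on them. In the product `C[C@:3]12C[C@H:8]1[N:9]=[N:4][N:2]2c1ccccc1Cl`, C3 is bonded to its methyl group, the methylene carbon, C8 and N2, and bears no hydrogen. C8 keeps its hydrogen and is bonded to the methylene carbon, C3 and N9. The three-membered ring remains, and a further ring runs through the atoms N2, N4, N9, C8 and C3. N2 bears three substituents in the product: the aryl group with its chlorine, N4 and C3. C3 and C8 are drawn as stereocentres.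

Energies are electronic, at B3LYP-D3(BJ)/def2-SVP in the gas phase, counted from the complex of the two partners; how far a bond has come means the share made of its change in Wiberg bond order between the path's two ends. 15.5 kcal/mol up to the saddle point, -42.3 kcal/mol from end to end of the path. The saddle point in numbers: N2-C3 2.28 Å (bond order 0.22) and N9-C8 2.21 Å (bond order 0.29). At the saddle point the two forming bonds have come 25% of their way on the mean; its class, 434 steps computed alike, has a median of 35%, with eight of ten from 26% to 39%: this step lies at the lower edge of that span, within a point of its end. Cut in two at their median reaction energy, -21.0 kcal/mol, these steps part so: the more downhill half has its saddle points at a median of 34%, the other half at 37%: in this class the bonds have come less far at the saddle points of the more downhill steps; this step is of the more downhill half. From class to class: of the 87 classes computed alike, the third whose median reaction energies are the most downhill (-107.9 kcal/mol to -31.5 kcal/mol) has its classes' saddle points at a median of 27%, the middle third 39%, the third at the uphill end (-9.5 kcal/mol to +39.7 kcal/mol) 51%; this step's class, at -21.0 kcal/mol, is of the middle third; for related steps textbooks know this direction, the more downhill the earlier the saddle point, as the Hammond postulate. Eight of ten or more of the steps of this step's class keep within 9 points of its median; allow for as much on a next step of the class; less far the more downhill that next step is.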